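Here is the step I am reading, and the groups around the reacting atoms are the place to begin: `S(=O)(c1ccc(Oc2cc(C(=O)Nc3nccs3)cc(O[C@@H](C)C[NH2+:6][C@](Oc3ccccc3)(C)[O-:5])c2)cc1)(C)=O.[c:9]1(cccc[nH:8]1)=[O:1]>>[OH:5][C@](Oc1ccccc1)([NH:6]C[C@@H](Oc1cc(cc(Oc2ccc(cc2)S(=O)(C)=O)c1)C(=O)Nc1nccs1)C)C.[n:8]1cccc[c:9]1[OH:1]`. On the left, N6 is a positively charged nitrogen. It carries two hydrogens, H6 being the one that reacts, plus a methylene carbon of the chain and the carbon that holds O5. That second carbon also bears a methyl group and a phenoxy group. O5 carries a formal negative charge and has no hydrogen, and a single carbon separates it from N6. The long aryl ether part of the substrate is drawn the same on both sides. In the pyridone, N8 carries H8 and sits next to C9, and C9 holds O1 as a carbonyl oxygen.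

The change drawn is a proton relay through 2-pyridone which converts a zwitterionic tetrahedral adduct into the neutral one.

Reading the two sides against each other, O5-H8 and H6-O1 form, while N6-H6 and N8-H8 break. O1-C9 becomes a single bond, and on the right the ring has a hydroxyl group on C9 and N8 bears no hydrogen. That leaves plain questions. How far is each hydrogen from its old and its new partner at the transition state? Which breaking bond is stretched further, and which forming bond is shorter? How large is the barrier, and where does the step come out?

The reactant has N6-H6 measuring 1.05 Å at the start of the path and N8-H8 measuring 1.05 Å in the path's first minimum. For the two breaking bonds at the saddle point, N6-H6 at the saddle point, 1.33 Å, is longer than N8-H8, 1.13 Å. For the two forming bonds, O5-H8 in the transition structure, 1.37 Å, is longer than H6-O1, 1.19 Å. On the product side, the new bonds show O5-H8 measuring 1.00 Å at the product end and H6-O1 measuring 0.99 Å at the path's product end.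

Next come the bond orders, and GFN2-xTB yielded the Wiberg bond orders. The saddle point has a bond order of 0.39 for N6-H6 at the saddle and a bond order of 0.62 for N8-H8. The new bonds there show a bond order of 0.26 for O5-H8 and a bond order of 0.47 for H6-O1. The carbon-oxygen bond of the pyridone ring shows a bond order of 1.30 for O1-C9.

Now the energies, with one note on what they are: numbers mean gas-phase electronic energy, counted from the minimum at the start of the path, unless noted; at the reactant end the molecules lie together as a single complex. The origin of both energies and geometries is the neural network potential OrbMol v2. The calculation puts this step at a 5.1 kcal/mol barrier. Its balance is a -2.4 kcal/mol reaction energy from start to end of the path, with the products still together as one complex. The path began from a single starting conformer. The potential aims to copy ωB97M-V/def2-TZVPD. A shift fitted to DFT on related steps lowered the energy of the saddle point by three tenths of a kcal/mol.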